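Consider the reaction as drawn: `FC(F)C[C:7](CC(F)F)=[O+:8][O-:2].CC(C)[OH:5]>>CC(C)[O:5][C:7](CC(F)F)(CC(F)F)[O:8][OH:2]`. In the left-hand partner, C7 carries two difluoroethyl groups, each joined to it through a methylene end, and is double-bonded to O8. O8 bears a formal positive charge and is bonded to the terminal O2, which bears a formal negative charge. Each fluorine-bearing carbon stands one atom removed from C7. In the other partner, O5 carries an isopropyl group and H5.

The step drawn here, read from left to right, is an addition of the O-H bond of a single water or alcohol molecule across a carbonyl oxide, computed in the gas phase.

Comparing the two sides of the drawing, two bonds form, C7-O5 and O2-H5, and one breaks, O5-H5, while C7-O8 drops to a single bond. In the product C7 carries O5 and O8 along with both difluoroethyl groups, and the former H5 stands on O2, at the end of the chain through O8. The drawing alone leaves the course of these changes open: how high the path climbs, where its transition state lies, and how the bonds that share H5 move relative to one another.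

For the energies that come next, unless the sentence names something else, read every energy as electronic energy at B3LYP-D3(BJ)/def2-SVP in the gas phase and every barrier as measured from the complex of the two partners. For the bond changes, charges are IAO charges and bond orders are Wiberg bond orders in the IAO basis.

Where does the transition state lie? The transition state comes at 38% of the stretch of the path in which the bonds change. The atoms to look at there are C7, O5, O2 and H5, the ends of the three bonds that form or break: once 38% of the stretch of the path in which the bonds change lies behind, the electronic energy at B3LYP-D3(BJ)/def2-SVP in the gas phase has come to 7.0 kcal/mol above the complex of the two partners; C7-O5 measures 1.99 Å (bond order 0.35), O2-H5 measures 1.45 Å (0.28), O5-H5 measures 1.08 Å (0.60). How high does that point stand? The calculation gives a 7.0 kcal/mol barrier in electronic energy above the complex of the two partners at B3LYP-D3(BJ)/def2-SVP in the gas phase. Right beside it stands a 7.2 kcal/mol barrier in electronic energy above the complex of the two partners at ωB97M-V/def2-TZVP//B3LYP-D3(BJ)/def2-SVP in the gas phase.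

How far have the three forming and breaking bonds come at the transition state? At the transition state the three forming and breaking bonds stand, on average, at 28% of their change in bond order; under 40% counts as early and over 60% as late, so it is early; the per cent of the stretch measures something else, the place on the way. Do the bonds change together or one after the other? Along the path O2-H5 and O5-H5 change together. By what point has each of the three bonds made half of its change? C7-O5 has made half of its change by 46% of the stretch of the path in which the bonds change; O2-H5 has made half of its change by 46% of that stretch; O5-H5 has made half of its change by 46% of that stretch.

The bonds to look at next are again C7-O5, O2-H5 and O5-H5: once 95% of the stretch of the path in which the bonds change lies behind, the electronic energy at B3LYP-D3(BJ)/def2-SVP in the gas phase has come to 24.1 kcal/mol below the complex of the two partners; C7-O5 measures 1.45 Å (bond order 0.92), O2-H5 measures 0.98 Å (0.80), O5-H5 measures 1.85 Å (0.07). From the point at 95% of that stretch the energy has 5.2 kcal/mol yet to fall to the minimum at the product end of the path. The step comes out with a reaction energy of -29.3 kcal/mol in electronic energy between the minima at the two ends of the path at B3LYP-D3(BJ)/def2-SVP in the gas phase.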